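In the azide `N#Cc1ccc([N:6]=[N+:4]=[N-:8])cc1`, N6 is bonded to a benzene ring with a cyano group para to it, N4 carries the formal plus charge and N8 the formal minus charge. In the alkyne `[CH:2]#[C:5]c1cccs1`, C5 carries a thiophene ring, joined through the carbon next to sulfur, and C2 carries a hydrogen. The step as drawn is `N#Cc1ccc([N:6]=[N+:4]=[N-:8])cc1.c1csc([C:5]#[CH:2])c1>>N#Cc1ccc(-[n:6]2[n:4][n:8][c:5](-c3cccs3)[cH:2]2)cc1`. Two bonds form, N6-C2 and N8-C5. The product has a new five-membered ring of three nitrogens and two carbons. As drawn, from left to right, this step is a 1,3-dipolar cycloaddition of an azide to an alkyne.

How high is the barrier to this step? From which starting point is it counted, how much of the number belongs to the method, and what does a solvent do to it?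

To have one working number, take this convention: what follows is electronic energy at ωB97M-V/def2-TZVP on geometries from B3LYP-D3(BJ)/def2-SVP in the gas phase, with each barrier counted from the separated molecules, wherever nothing else is named. On that count the step has a 19.9 kcal/mol barrier at ωB97M-V/def2-TZVP//B3LYP-D3(BJ)/def2-SVP in the gas phase, in electronic energy, above the separated molecules.

Two partners can also start out side by side, as a complex, and that minimum is a second place to count from. From there the same saddle point carries a 26.9 kcal/mol barrier at ωB97M-V/def2-TZVP//B3LYP-D3(BJ)/def2-SVP in the gas phase, in electronic energy, above the complex of the two partners. How far apart do the two zeros lie? Counted from the complex of the two partners the barrier in electronic energy at B3LYP-D3(BJ)/def2-SVP in the gas phase is 9.2 kcal/mol higher than counted from the separated molecules. Keep basis-set superposition in mind: with a double-zeta basis, partners that sit close use each other's basis functions, so the complex and the saddle point both come out a few kcal/mol too low relative to the separated molecules.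

Next question: how much of the number belongs to the method? Keeping the structures of the saddle point and of the minima on both sides as B3LYP-D3(BJ)/def2-SVP gave them, the barrier in electronic energy above the separated molecules in the gas phase is 13.9 kcal/mol at B3LYP-D3(BJ)/def2-SVP, 18.3 kcal/mol at M06-2X/6-31G(d), 16.9 kcal/mol at PBE0-D3(BJ)/def2-TZVP, 22.0 kcal/mol at ωB97X-D/def2-TZVP and 19.9 kcal/mol at ωB97M-V/def2-TZVP. Taking the methods one at a time, set against B3LYP-D3(BJ)/def2-SVP, M06-2X/6-31G(d)//B3LYP-D3(BJ)/def2-SVP raises the barrier, counted from the separated molecules, by 4.4 kcal/mol; both barriers are in electronic energy in the gas phase. Next, set against B3LYP-D3(BJ)/def2-SVP, PBE0-D3(BJ)/def2-TZVP//B3LYP-D3(BJ)/def2-SVP raises the barrier, counted from the separated molecules, by 3.0 kcal/mol; both barriers are in electronic energy in the gas phase. Then, set against B3LYP-D3(BJ)/def2-SVP, ωB97X-D/def2-TZVP//B3LYP-D3(BJ)/def2-SVP raises the barrier, counted from the separated molecules, by 8.1 kcal/mol; both barriers are in electronic energy in the gas phase.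

Last, what happens to the count once a solvent surrounds the molecules? The barrier, counted from the separated molecules, rises by 1.7 kcal/mol on the way from the gas phase into a conductor-like polarizable continuum model of acetonitrile, at B3LYP-D3(BJ)/def2-SVP, in electronic energy. Next, the barrier, counted from the separated molecules, moves by 0.5 kcal/mol on the way from the gas phase into the SMD (solvation model based on density) continuum model of acetonitrile, at B3LYP-D3(BJ)/def2-SVP, in electronic energy: the two values count as about the same. For a third medium, the barrier, counted from the separated molecules, moves by 0.2 kcal/mol on the way from the gas phase into the SMD (solvation model based on density) continuum model of toluene, at B3LYP-D3(BJ)/def2-SVP, in electronic energy: the two values count as about the same.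

Where does the step lead? The ring closure has a reaction energy of -63.8 kcal/mol at ωB97M-V/def2-TZVP//B3LYP-D3(BJ)/def2-SVP in the gas phase, in electronic energy, between the minima at the two ends of the path. The step also shows a reaction energy of -60.9 kcal/mol at B3LYP-D3(BJ)/def2-SVP in the gas phase, in electronic energy, between the minima at the two ends of the path.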